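`C[C:7](=[S:8])[O:1][c:9]1cccc(-c2c(F)c(F)c(F)c(F)c2F)c1>>C[C:7]([S:8][c:9]1cccc(-c2c(F)c(F)c(F)c(F)c2F)c1)=[O:1]`

`C[C:7](=[S:8])[O:1][c:9]1cccc(-c2cccc(Cl)c2)c1>>C[C:7]([S:8][c:9]1cccc(-c2cccc(Cl)c2)c1)=[O:1]`

Read from left to right, both reactions drawn here are of one class: each is a 1,3 shift of an aryl group from oxygen to sulfur in O-aryl thiono compounds.

The single change between the two structures is one aryl substituent. The pentafluorophenyl member carries a phenyl ring with fluorine on all five free ring carbons, and the 3-chlorophenyl member carries a phenyl ring with one chlorine, meta to the bond that links the two rings. This substituent is attached to the ring that holds C9, at the carbon meta to C9, with one ring carbon between them. It stands on no atom that gains or loses a bond and on no neighbour of such an atom. Everything else is common to the two members. Each reactant is a thiono ester of a biaryl phenol: C7 bears a methyl group, a double bond to S8 and a single bond to O1, and O1 is bonded to the ring carbon C9. In both reactions, C9-S8 forms and C9-O1 breaks, so the aryl group passes from oxygen to sulfur. O1-C7 rises to a double bond and C7-S8 drops to a single bond. Each product is a thioester, with a carbonyl group at C7 and S8 bridging C7 and the ring carbon C9.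

The zero of both barriers is the reactant at its lowest located minimum; which barrier is the lower is said only for gaps over 1.0 kcal/mol; both kinds of energy are computed on one set of geometries, optimised at B3LYP-D3(BJ)/def2-SVP, with the harmonic frequencies from there; every barrier below is computed at B3LYP-D3(BJ)/def2-SVP in the gas phase; 298.15 K and 1 atm, ideal gas, are the conditions of the free energies.

In electronic energy the barrier is 41.5 kcal/mol for the pentafluorophenyl member and 41.9 kcal/mol for the 3-chlorophenyl member, a gap of 0.4 kcal/mol: too close to call.

In free energy the calculation gives 39.3 kcal/mol for the pentafluorophenyl member and 40.5 kcal/mol for the 3-chlorophenyl member; between the two lies a gap of 1.2 kcal/mol, the pentafluorophenyl member being the lower.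

Going from electronic energy to free energy, the barrier of the pentafluorophenyl member moves by -2.2 kcal/mol, that of the 3-chlorophenyl member by -1.4 kcal/mol; the gap between the two, counted as the 3-chlorophenyl member's barrier less the pentafluorophenyl member's, changes from +0.4 kcal/mol to +1.2 kcal/mol, by 0.8 kcal/mol.

With 43 pairs of 48 reactions of this class counted, the same change of the kind of energy moves a barrier by 1.2 kcal/mol in the median and a pair's gap by 0.3 kcal/mol, sizes without sign; eight of ten gaps move by 0.5 kcal/mol or less; among the 13 pairs with a called gap in electronic energy the order is the same in free energy for 12, the other way round for none and too close to call for 1; this pair is one of those counted.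

As for a further pair of this class, the gap in free energy is usually found within 0.5 kcal/mol of the gap in electronic energy; a barrier by itself moves by 1.2 kcal/mol in the median, at least twice as far as a gap (0.3 kcal/mol); how true the harmonic treatment is lies outside these numbers.

With 0.8 kcal/mol, the move of this pair's gap lies beyond the allowance of 0.5 kcal/mol; in electronic energy the two are too close to call; in free energy the pentafluorophenyl member has the lower barrier.

How often such an estimate holds was counted on some computed cases of the class; for further cases it may hold less often.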